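`CCC(=O)C1(C)CC[C:5](=[O+:8][O-:6])CC1`

Let us start with the drawing on the board. We have a six-membered carbon ring, and C5 is one of its atoms, with a methylene group on each side of it in the ring. Outside the ring, C5 carries a double bond to O8, and O8 is bonded to O6. O8 bears a formal positive charge and O6 a formal negative charge. At the opposite ring position stands a quaternary carbon with a methyl group and a propanoyl group.

We write the step out in full: `CCC(=O)C1(C)CC[C:5](=[O+:8][O-:6])CC1>>CCC(=O)[C@]1(C)CC[C@:5]2(CC1)[O:8][O:6]2`.

As drawn, from left to right, this step is a closure of a carbonyl oxide to a dioxirane.

Reading across the arrow, C5-O6 forms and C5-O8 drops to a single bond. O8 stays bonded to O6. The product carries a three-membered ring of one carbon and two oxygens, and the formal charges are gone.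

That much comes from the structures. For energies we need the calculation. The saddle point and the minima on both sides were optimised at B3LYP-D3(BJ)/def2-SVP, in gas phase. Two further levels, B3LYP/6-31G(d) and then PBE0-D3(BJ)/def2-SVP, are single points on those geometries. So what do we want to ask? How high is the barrier at each of the three levels? What reaction energy does each one give? And how large is the shift in the barrier from the level of the geometries to each of the others?

For our bookkeeping, energies are given in electronic energy at B3LYP-D3(BJ)/def2-SVP in the gas phase and a barrier is counted from the reactant at its lowest located minimum, unless something else is named.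

We begin at home, where the calculation finds a barrier that comes to 21.9 kcal/mol above the reactant at its lowest located minimum, in electronic energy at B3LYP-D3(BJ)/def2-SVP in the gas phase. The first single point gives a barrier that comes to 20.8 kcal/mol above the reactant at its lowest located minimum, in electronic energy at B3LYP/6-31G(d)//B3LYP-D3(BJ)/def2-SVP in the gas phase. Next comes a barrier that comes to 23.2 kcal/mol above the reactant at its lowest located minimum, in electronic energy at PBE0-D3(BJ)/def2-SVP//B3LYP-D3(BJ)/def2-SVP in the gas phase.

Now the reaction energies, in the same order. The closure has a reaction energy that comes to -20.6 kcal/mol between the reactant and the product, each at its lowest located minimum, in electronic energy at B3LYP-D3(BJ)/def2-SVP in the gas phase. Beside it we write a reaction energy that comes to -21.5 kcal/mol between the reactant and the product, each at its lowest located minimum, in electronic energy at B3LYP/6-31G(d)//B3LYP-D3(BJ)/def2-SVP in the gas phase. The last entry on the board is a reaction energy that comes to -23.7 kcal/mol between the reactant and the product, each at its lowest located minimum, in electronic energy at PBE0-D3(BJ)/def2-SVP//B3LYP-D3(BJ)/def2-SVP in the gas phase.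

That leaves the shifts in the barrier, which we take in the same order. For the first of the single points, from B3LYP-D3(BJ)/def2-SVP to B3LYP/6-31G(d)//B3LYP-D3(BJ)/def2-SVP the barrier, counted from the reactant at its lowest located minimum, falls by 1.1 kcal/mol; both barriers are in electronic energy in the gas phase. For the second, from B3LYP-D3(BJ)/def2-SVP to PBE0-D3(BJ)/def2-SVP//B3LYP-D3(BJ)/def2-SVP the barrier, counted from the reactant at its lowest located minimum, rises by 1.3 kcal/mol; both barriers are in electronic energy in the gas phase.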